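In the reaction `CN[O:8][CH2:4][O:2][CH:5](C)C>>CN[O:8][CH:5](C)C.[O:2]=[CH2:4]`, the reactant carries a methylene carbon, C4, between two oxygen atoms, O8 and O2. Beyond C4, O8 is bonded to a nitrogen atom that bears a methyl group and one hydrogen. Beyond C4, O2 is bonded to C5, the methine carbon of an isopropyl group, so C5 bears two methyl groups and one hydrogen. The reactant is an open chain with no ring, and every atom in it is formally neutral. Its class: steps of two public data sets, computed anew, in which bonds between the same elements form, break and change their order in the same pattern. Here all four bonds that change join carbon to oxygen, and they lie among four atoms: C4, C5, O2 and O8. One molecule enters the step and two leave it. C5-O2 breaks and C4-O8 breaks. In the same step C5-O8 forms, which passes the isopropyl group from one oxygen atom to the other, and C4-O2 rises to a double bond. At the saddle point the reacting atoms form a ring of four atoms. No hydrogen changes its place, and the nitrogen-oxygen bond stands on both sides of the reaction. In `CN[O:8][CH:5](C)C`, O8 now bears the isopropyl group where the reactant had C4, and the nitrogen atom keeps its methyl group and its hydrogen. `[CH2:4]=[O:2]` is formaldehyde: C4 bears its two hydrogens and a double bond to O2, and O2 bears nothing further. Both barriers are electronic energies in the gas phase, counted from the minimum at the reactant end of the path, on geometries from B3LYP-D3(BJ)/def2-SVP. This step's barrier reads 76.6 kcal/mol at M06-2X/def2-TZVP and 72.3 kcal/mol at ωB97M-V/def2-TZVP, a move by -4.3 kcal/mol. Among the 112 steps of its class computed alike the median move is -3.6 kcal/mol; between -5.0 kcal/mol and -2.8 kcal/mol lie eight of ten: this step lies inside that span. The barrier at M06-2X/def2-TZVP with the class's median added came within 1.4 kcal/mol of the barrier at ωB97M-V/def2-TZVP in eight of ten or more of these steps: allow for as much on a next step of the class. For this step too the sum came within the allowance: 73.0 kcal/mol, 0.7 kcal/mol from its barrier at ωB97M-V/def2-TZVP; with nothing added the two barriers lie 4.3 kcal/mol apart; this step is one of the 112 steps counted.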